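Notes to self, on this fork. Bonds to make in `[CH2:3]=[N+:7]=[N-:9].FC(F)[C:8]#[CH:1]>>FC(F)[C:8]1=[CH:1][N:9]=[N:7][CH2:3]1`: C3-C8 and N9-C1. Two bonds form and none breaks as drawn. C3-N7 drops to a single bond in the same step. C8-C1, drawn as a triple bond in `[CH:1]#[C:8]C(F)F`, is a double bond in the product. The product ring has five atoms. Walking round it: C3, C8, C1, N9, N7, and back to C3.

Now look at the partners again. In `[CH2:3]=[N+:7]=[N-:9]`, C3 carries two hydrogens, N7 is the middle nitrogen with the positive formal charge, and N9 is the end nitrogen with the negative formal charge. The reacting ends are C3 and N9. In `[CH:1]#[C:8]C(F)F`, C8 bears the difluoromethyl group and C1 bears a hydrogen. Two ends meet two carbons, and that allows a second pairing: `[CH2:3]=[N+:7]=[N-:9].FC(F)[C:8]#[CH:1]>>FC(F)[C:8]1=[CH:1][CH2:3][N:7]=[N:9]1`. Here the new bonds are C3-C1 and N9-C8. Again two bonds form and none breaks as drawn, C3-N7 drops to a single bond, and C8-C1 goes from a triple to a double bond.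

Names, to keep this straight. The pairing with C3-C8 is the substituted carbon at carbon path, and it ends in `FC(F)[C:8]1=[CH:1][N:9]=[N:7][CH2:3]1`. The pairing with N9-C8 is the substituted carbon at nitrogen path, and it ends in `FC(F)C1=CCN=N1`. The ring size is the same in both products. The carbon bearing the difluoromethyl group has two carbon neighbours in the ring of one product, and a carbon and a nitrogen in the other.

Open questions. What does each transition state look like? How high is each barrier, counted from the same two molecules? Do the two products differ in energy? In what respects do the two saddle points differ?

On both paths the reacting atoms of the transition state form a ring of five atoms. One convention for everything below: the bond orders are of Wiberg's kind, in the IAO basis and the charges are IAO charges, at B3LYP-D3(BJ)/def2-SVP. Charges on the two carbons of the triple bond come next. The calculation has a charge of -0.10 e on C8 at the transition state of the substituted carbon at carbon path and a charge of -0.22 e on C1. The rival saddle point shows a charge of -0.19 e on C1 at the transition state of the substituted carbon at nitrogen path and a charge of -0.11 e on C8.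

Now the heights. The setting, unless another is named: electronic energy, ωB97M-V/def2-TZVP//B3LYP-D3(BJ)/def2-SVP, the gas phase, with a barrier measured from the separated molecules. Both paths count from the one pair of starting molecules: from the substituted carbon at carbon path to the substituted carbon at nitrogen path the barrier in electronic energy above the separated molecules at ωB97M-V/def2-TZVP//B3LYP-D3(BJ)/def2-SVP in the gas phase goes up by 2.1 kcal/mol, from 10.7 kcal/mol to 12.8 kcal/mol. As for the verdict, the substituted carbon at carbon path is favoured over the substituted carbon at nitrogen path, of the paths computed.

In which respects do the two saddle points differ? Position along the path is the obvious thing to check: the transition state is early in both paths. How far have the forming bonds come, and what of the charges on C3 and N9? The two paths are about the same in the mean share of their change in bond order that the two forming bonds have made, the charge on C3 and the charge on N9, all at the transition state. How evenly do the two new bonds grow on each path? The synchronicity at the transition state of the substituted carbon at carbon path, 0.84, is larger than that at the transition state of the substituted carbon at nitrogen path, 0.77.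

Do the products differ in energy? The reaction energy in electronic energy between the separate, relaxed molecules of the two sides at ωB97M-V/def2-TZVP//B3LYP-D3(BJ)/def2-SVP in the gas phase on the substituted carbon at carbon path, -60.5 kcal/mol, and that on the substituted carbon at nitrogen path, -60.7 kcal/mol, are about the same.

One last look at the two barriers, from the geometry calculations themselves: the barrier in electronic energy above the separated molecules at B3LYP-D3(BJ)/def2-SVP in the gas phase on the substituted carbon at carbon path, 7.1 kcal/mol, is lower than that on the substituted carbon at nitrogen path, 9.6 kcal/mol.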